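The atom labels of `[H]/N=[C:7](/C)[OH:9].C[CH2:2]CN>>[H]/N=[C:7](/C)[CH:2](C)CN.[OH2:9]` name the bonds that have to be made and broken. The class of this step gathers steps that start from two molecules, drawn from a public data set and recomputed at one level, in each of which, as here, a carbon-carbon bond forms, a hydrogen-oxygen bond forms, a carbon-hydrogen bond breaks and a carbon-oxygen bond breaks. Membership goes by the changing bonds and by which of them share an atom, not by what else the molecules bear; the largest member has 10 non-hydrogen atoms. One molecule, `[H]/N=[C:7](/C)[OH:9]`, is acetimidic acid: its C7 carries a methyl group, the hydroxyl oxygen O9 and a double bond to a nitrogen that bears one hydrogen. The other, `C[CH2:2]CN`, is propylamine, an open chain of three carbons with an amino group at its end. The reacting carbon C2 is the middle carbon of that chain, bonded to a methyl group, an aminomethyl group, H2 and one further hydrogen. C7-O9 breaks, and the hydroxyl group is lost from C7. C2-H2 breaks on the amine. H2-O9 forms, and the oxygen, with its own hydrogen and H2, leaves as water, `[OH2:9]`. C2-C7 forms and joins the two molecules. At the saddle point the reacting atoms C2, H2, O9 and C7 form a ring of four atoms. What is new in the product `[H]/N=[C:7](/C)[CH:2](C)CN` lies at two carbons: C7 now bears C2 in place of O9, and C2 now bears C7 in place of H2. One level throughout, B3LYP-D3(BJ)/def2-SVP, gas phase, geometries and harmonic frequencies included; in this class two molecules meet at the saddle point; each barrier is taken from the separated molecules. To the electronic barrier is added the change in zero-point energy, the energy that a molecule's vibrations keep even at absolute zero. This step's barrier is 81.4 kcal/mol in electronic energy and 77.6 kcal/mol with zero-point energy: a correction of -3.8 kcal/mol. 71 of this class's steps give a median correction of -3.0 kcal/mol; their middle four fifths span -4.0 kcal/mol to -2.1 kcal/mol; the step told here lies inside that range. To estimate a further step of this class, take 3.0 kcal/mol off its electronic barrier and expect to be within 1.0 kcal/mol, as for at least four in five counted steps. On this step the rule predicts 78.4 kcal/mol, the calculation finds 77.6 kcal/mol, 0.8 kcal/mol away, inside the margin.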